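What does the step `[H]/N=[C:6](\[O:9]O)[NH:5][CH:3]=C>>C=[CH:3][O:9]O.N=[C:6]=[NH:5]` do to its atoms, and what barrier does it have?

C3-O9 has to be made, N5-C3 and C6-O9 have to be broken, and N5-C6 rises to a double bond. A class means here the same pattern of bonds that form, break or change their order, between the same elements; its members are steps of two public data sets, computed anew.

The reactant `[H]/N=[C:6](/[NH:5][CH:3]=C)[O:9]O` is an open chain with no ring. Its centre is C6, a carbon with three neighbours: an imine nitrogen, which bears one hydrogen and is joined to C6 by a double bond; N5; and O9. N5 also bears one hydrogen and links C6 to C3. C3 is the inner carbon of a vinyl group: it bears one hydrogen and a double bond to a terminal methylene carbon. O9 is the inner oxygen of a hydroperoxy group, whose outer oxygen bears the remaining hydrogen. The reacting atoms therefore lie along the chain C3, N5, C6, O9, with C3 and O9 at its two ends. At the saddle point the reacting atoms form a ring of four atoms. The vinyl group leaves N5 and ends on O9, which in turn leaves C6, and one molecule becomes two. The carbon-carbon double bond of the vinyl group and the oxygen-oxygen bond are drawn alike on both sides. The products are vinyl hydroperoxide `C=[CH:3][O:9]O`, in which C3 now bears O9, and the carbodiimide `N=[C:6]=[NH:5]`, in which C6 now bears two double bonds, one to N5 and one to the imine nitrogen, each nitrogen with its hydrogen.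

Both barriers are electronic energies in the gas phase, counted from the minimum at the reactant end of the path, on geometries from B3LYP-D3(BJ)/def2-SVP. This step's barrier reads 79.3 kcal/mol at M06-2X/def2-TZVP and 77.2 kcal/mol at ωB97M-V/def2-TZVP, a move by -2.1 kcal/mol. In its class, 143 steps computed alike, the same change comes to -3.2 kcal/mol in the median and to between -3.8 kcal/mol and -2.0 kcal/mol in eight of ten: this step lies inside that span. For a next step of this class computed alike: add the class's median to the barrier at M06-2X/def2-TZVP and allow for 1.2 kcal/mol: in eight of ten or more of these steps the sum lay that near the barrier at ωB97M-V/def2-TZVP. On this step itself 79.3 kcal/mol with the median added gives 76.1 kcal/mol, 1.1 kcal/mol from the 77.2 kcal/mol at ωB97M-V/def2-TZVP: within that allowance; with nothing added the two barriers lie 2.1 kcal/mol apart; this step is itself among the 143 steps counted.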